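The forecaster's first thought on seeing the structures went to the charge that this drawing must create from two neutral molecules: `n1c[n:2]cc(c1)-c1c[nH]c2c1cc(cn2)-c1cc(C(=O)OC)ccc1.[CH3:9][Br:3]>>c1(-c2cc(C(OC)=O)ccc2)cnc2[nH]cc(-c3cnc[n+:2](c3)[CH3:9])c2c1.[Br-:3]`.

In kind, the step is an SN2 attack on an alkyl halide by a pyridine-type ring nitrogen.

The substrate has a methyl ester on a benzene ring, and that ring is joined to a fused bicyclic core. The core in turn carries a six-membered ring with two nitrogens, and N2 is one of them. Bromomethane supplies C9 and Br3. In the product N2 bears the methyl group and a formal positive charge, and Br3 is a bromide anion. N2-C9 forms and C9-Br3 breaks.

The forecaster reasoned that N2 would use its lone pair to attack C9 from behind the bond to bromine. The forecaster argued that the cost would be set largely by the separating of charge between the two partners. It reasoned that the second ring nitrogen would make N2 a weak nucleophile, and that this would add to the barrier. The forecaster expected the large attached ring system to spread the growing positive charge. The forecaster judged that bromide should be a good leaving group and that this should keep the barrier down. The forecaster pictured a late transition state with C9-Br3 well stretched. The forecaster expected N2-C9 to stay clearly longer there than in the product. It reasoned that a poor nucleophile would give the transition state that late character.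

The neural network potential OrbMol v2 yielded the coordinates and energies.

On the energies, gas-phase electronic energy is meant, measured from the complex of the two partners, unless noted.

The calculation sets the climb for the two partners at a 36.1 kcal/mol barrier. One initial conformer underlies the barrier.

The blind forecast of 24.0 kcal/mol for the barrier ended up 12.1 kcal/mol too low.

Now the structure at the top of that climb. The three reacting atoms show N2-C9-Br3 at 178° in the transition state.

GFN2-xTB supplied the Wiberg bond orders and the charges.

The two changing bonds carry a bond order of 0.43 for N2-C9 at the saddle point and a bond order of 0.51 for C9-Br3.

For the new bond, the optimised structures give N2-C9 of length 1.48 Å at the product end and N2-C9 measuring 1.88 Å at the saddle.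

The guess of 2.02 Å for N2-C9 lay 0.14 Å too long.

The bond to the leaving group appears with C9-Br3 measuring 1.94 Å in the path's first minimum and C9-Br3 measuring 2.51 Å at the saddle point.

The guess of 2.50 Å for C9-Br3 was 0.01 Å too short. The potential approximates ωB97M-V with def2-TZVPD.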